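`[CH3:9][OH:5].Clc1cccc(C[CH:3]=[O:1])c1`

The bonds to be made are H9-C3 and H5-O1, and the bonds to be broken are H9-C9 and O5-H5, all four of them in this reaction: `[CH3:9][OH:5].Clc1cccc(C[CH:3]=[O:1])c1>>[CH2:9]=[O:5].Clc1cccc(C[CH2:3][OH:1])c1`. As drawn, from left to right, this step is an uncatalysed transfer of two hydrogens from an alcohol to a carbonyl group.

The alcohol `[CH3:9][OH:5]` is methanol. Its carbon, C9, bears three hydrogens, H9 among them, and a single bond to O5, and O5 bears H5. The carbonyl partner `[O:1]=[CH:3]Cc1cccc(Cl)c1` is an aldehyde. Its carbonyl carbon, C3, is double bonded to O1 and bears one hydrogen and a methylene group. That methylene group joins C3 to a benzene ring of six carbons, and a chlorine stands on the ring meta to the side chain. The ring and the chlorine carry none of the bonds that change. The reacting atoms are the two carbons C3 and C9, the two oxygens O1 and O5, and the two hydrogens H9 and H5.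

H9 leaves C9 and goes to C3: H9-C9 breaks and H9-C3 forms. H5 leaves O5 and goes to O1: O5-H5 breaks and H5-O1 forms. One hydrogen thus passes from carbon to carbon, the other from oxygen to oxygen. C9-O5 rises to a double bond, and C3-O1 drops to a single bond. The products are formaldehyde, `[CH2:9]=[O:5]`, in which C9 bears two hydrogens and O5 bears none, and the alcohol `[OH:1][CH2:3]Cc1cccc(Cl)c1`, in which C3 now bears two hydrogens and O1 bears the former H5.

Counted from the separated molecules: electronic energies, gas phase, geometries from B3LYP-D3(BJ)/def2-SVP throughout. This step's barrier is 25.2 kcal/mol at B3LYP/def2-SVP and 19.6 kcal/mol at B3LYP-D3(BJ)/def2-SVP: it moves by -5.6 kcal/mol. Eight of ten of the 51 steps of its class computed alike show a move between -6.9 kcal/mol and -4.1 kcal/mol, with a median of -5.2 kcal/mol: this step lies inside that span. In eight of ten or more of these steps the class's median, added to the barrier at B3LYP/def2-SVP, gave the barrier at B3LYP-D3(BJ)/def2-SVP to within 1.7 kcal/mol: on a next step of the class computed alike allow for that much. On this step itself 25.2 kcal/mol with the median added gives 20.0 kcal/mol, 0.4 kcal/mol from the 19.6 kcal/mol at B3LYP-D3(BJ)/def2-SVP: within that allowance; without the median added the miss is 5.6 kcal/mol; this step is one of the 51 steps counted. B3LYP-D3(BJ)/def2-SVP puts this step's barrier too low: on the same geometries ωB97M-V/def2-TZVP gives 29.5 kcal/mol.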